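Look at what sits on the reacting atoms in `C[C:9](=[CH2:6])[NH:8][CH2:7][CH2:1]O>>C/[C:9]([CH2:6][CH2:1]O)=[NH+:8]/[CH2-:7]`: C9 carries a methyl group, N8 a hydrogen, and C1 a hydroxyl group. A class here gathers steps in which the same bonds change; in this step a carbon-carbon bond forms, a carbon-carbon bond breaks, a carbon-nitrogen single bond becomes a double bond and a carbon-carbon double bond becomes a single bond; its fellow members are steps that start from one molecule, from a public data set, recomputed here. Of a structure only the changing bonds, and which of them have an atom in common, decide on membership; 9 non-hydrogen atoms is the largest member's size. What is the molecule on the left? It is an open chain with no ring anywhere. C6 is a terminal methylene carbon joined by a double bond to C9, C9 is bound to N8, N8 is joined to the methylene carbon C7, and C7 is joined to the methylene carbon C1, whose hydroxyl group ends the chain. Which bonds change, as you read them from the two drawings? C1-C7 breaks, C1-C6 forms, and C9-C6 drops to a single bond. What is new in the product? You now find a carbon chain running from C9 through C6 and C1 to the hydroxyl group, and a double bond between C9 and N8. Where do the formal charges stand? N8 now bears a positive charge, and C7, a terminal carbon bound to N8 alone, bears a negative one. Barriers from the minimum at the reactant end of the path, in electronic energy, in the gas phase, on geometries optimised at B3LYP-D3(BJ)/def2-SVP. 74.1 kcal/mol at B3LYP-D3(BJ)/def2-SVP, 81.4 kcal/mol at ωB97M-V/def2-TZVP: this step's barrier moves by +7.3 kcal/mol between the two. Eight of ten of the 38 steps of its class computed alike show a move between +2.8 kcal/mol and +7.4 kcal/mol, with a median of +5.1 kcal/mol: this step lies inside that span. For a next step of this class computed alike, add the class's median to its barrier at B3LYP-D3(BJ)/def2-SVP and allow 2.3 kcal/mol either way for the barrier at ωB97M-V/def2-TZVP: in the class itself that held for eight of ten or more of the steps. This step's own barriers, 74.1 kcal/mol at B3LYP-D3(BJ)/def2-SVP and 81.4 kcal/mol at ωB97M-V/def2-TZVP, differ by 7.3 kcal/mol; the class's median added gives a sum of 79.2 kcal/mol, 2.2 kcal/mol away: within the allowance. This step is itself among the 38 steps counted.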